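The ring of atoms in which the bonds change has six members at the saddle point of `CC(=O)O/[CH:2]=[CH:5]\[CH:4]=[CH2:3].O=C1OC[CH:8]=[CH:1]1>>CC(=O)O[C@H:2]1[CH:5]=[CH:4][CH2:3][C@@H:8]2COC(=O)[C@H:1]12`: C2, C5, C4 and C3 from one molecule, C8 and C1 from the other. As drawn, from left to right, this step is a Diels-Alder reaction. The diene is `[CH2:3]=[CH:4]/[CH:5]=[CH:2]\OC(C)=O`, an open chain of four carbons with double bonds between C2 and C5 and between C4 and C3. C3 is a methylene end, and C2 carries one hydrogen and the oxygen of an acetate ester. The dienophile is `O=C1[CH:1]=[CH:8]CO1`, a five-membered lactone whose double bond joins C8 and C1. C1 is attached to the lactone carbonyl carbon and C8 to the ring methylene that bears the ring oxygen, and each of the two also carries one hydrogen. The arrangement at the saddle point is endo: the rest of the dienophile's ring, the ring that holds C8 and C1, points towards the diene's two inner carbons, C4 and C5. Two bonds form, C3-C8 and C2-C1. C8-C1, C5-C2 and C3-C4 each drop to a single bond, and C4-C5 rises to a double bond. The product, `CC(=O)O[C@H]1C=CC[C@@H]2COC(=O)[C@@H]21`, has a new carbocycle of six atoms fused to the lactone, with the acetate oxygen on a ring carbon next to the ring fusion. In this class two molecules meet at the saddle point; its barriers here are measured from the separated molecules, at B3LYP-D3(BJ)/def2-SVP, on that level's own geometries and harmonic frequencies, each gas ideal at 1 atm, 298.15 K. A free energy of activation holds more than the electronic barrier: the changes in zero-point energy and thermal enthalpy, and the entropy change times minus the temperature. The electronic barrier of this step, 15.9 kcal/mol, becomes 31.7 kcal/mol in free energy: the correction amounts to +15.8 kcal/mol. +14.8 kcal/mol is the entropy term by itself: where two molecules moved and turned freely, one unit does so at the saddle point, and the rest has become vibration. Four in five of 3,917 counted steps of the class show a correction from +14.2 kcal/mol to +15.8 kcal/mol, median +15.0 kcal/mol; this step's correction lies at the upper end of that range. With 15.0 kcal/mol added, the electronic barrier met the barrier in free energy within 0.8 kcal/mol in at least four of five counted steps; the same serves for a further step of the class. On this step the rule predicts 30.9 kcal/mol, the calculation finds 31.7 kcal/mol, 0.8 kcal/mol away, inside the margin.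

How often such an estimate holds was counted on some computed cases of the class; for further cases it may hold less often.

B3LYP-D3(BJ)/def2-SVP puts this step's electronic barrier too low: on the same geometries ωB97M-V/def2-TZVP gives 22.9 kcal/mol.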